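Which groups sit at the reacting atoms of this step, and which bonds does it change?

Let us read the groups off the drawing: `CO[C:9]([O:2][CH2:1][C:7](OC(F)(F)F)=[CH2:6])=[S:8]>>CO[C:9](=[O:2])[S:8][CH2:6][C:7](OC(F)(F)F)=[CH2:1]`.

As drawn, from left to right, this step is a [3,3] rearrangement of an O-allylic thiono compound to the S-allylic thiolo compound, drawn as one step.

On the left, C9 carries a methoxy group, a double bond to S8 and a single bond to O2. O2 links C9 to C1, a methylene carbon. C1 is bonded to C7, the central carbon of the allyl unit. C7 bears a trifluoromethoxy group through its oxygen, and its double bond runs to C6, a methylene end. The reacting atoms thus have oxygen substituents at two places: the methoxy oxygen on C9, and the trifluoromethoxy oxygen on C7, next to both C1 and C6.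

On the right, S8 links C9 to C6. S8-C6 is the new bond, and O2-C1 breaks. C9-O2 rises to a double bond, which gives a carbonyl group at C9, and S8-C9 drops to a single bond. At the allyl unit, C1-C7 rises to a double bond, with C1 as the methylene end of the product, and C7-C6 drops to a single bond.

Each reaction energy is taken between the reactant and the product, each at its lowest located minimum; both levels are run on one set of geometries, from B3LYP-D3(BJ)/def2-SVP; the energies are electronic, in the gas phase.

At B3LYP-D3(BJ)/def2-SVP this step's reaction energy is -15.0 kcal/mol; at B3LYP-D3(BJ)/def2-TZVP it is -18.4 kcal/mol: a shift of -3.4 kcal/mol.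

In this class, with 367 steps counted, the shift has a median of -2.3 kcal/mol, eight of ten from -2.7 kcal/mol to -1.8 kcal/mol; this step is among those counted and lies under that span.

For a further step of this class, the reaction energy at B3LYP-D3(BJ)/def2-TZVP is estimated as the one at B3LYP-D3(BJ)/def2-SVP less 2.3 kcal/mol, with a margin of 0.5 kcal/mol, as far as that span reaches from the median; it is the shift's spread that the margin measures: how near either level comes to the true value is another matter.

This step by the rule: -15.0 kcal/mol less 2.3 kcal/mol comes to -17.3 kcal/mol, against -18.4 kcal/mol at B3LYP-D3(BJ)/def2-TZVP; the difference, 1.1 kcal/mol, is outside the margin; taken over unchanged, the value at B3LYP-D3(BJ)/def2-SVP would lie 3.4 kcal/mol from the one at B3LYP-D3(BJ)/def2-TZVP.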